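Which bonds are made and broken in `[H]/N=C1/[C@@H]2C[C@@H:8]2[CH2:1][O:3]1>>[H]/N=C(/C1C[CH2:8]1)[O+:3]=[CH-:1]`, and what barrier does this step have?

C8-H1 forms, while C1-H1 breaks and C1-C8 breaks. A carbon-hydrogen bond forms, a carbon-carbon bond breaks, a carbon-hydrogen bond breaks and a carbon-oxygen single bond becomes a double bond: this step and the other members of its class, steps that start from one molecule, taken from two public data sets and computed anew, share this pattern of bonds. Of a structure only the changing bonds, and which of them have an atom in common, decide on membership; 10 non-hydrogen atoms is the largest member's size.

The reactant is a neutral bicycle. Its five-membered ring runs through O3, C1, C8, a ring-fusion carbon and the carbon of the exocyclic imine group, whose nitrogen bears a hydrogen. O3 joins that imine carbon to C1. A three-membered ring shares the bond between C8 and the fusion carbon, and its third member is a methylene carbon. C1 is a methylene group with two hydrogens, H1 being one of them, and its neighbours are O3 and C8. C8 bears one hydrogen, and its neighbours are C1, the fusion carbon and that methylene carbon.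

H1 is bonded to C1 in the reactant and to C8 in the product. The break of C1-C8 opens the five-membered ring. At the saddle point three of the four named atoms form a ring, and the fourth lies outside it.

In the product C8 is a methylene carbon of the three-membered ring, with the former H1 as its new hydrogen. C1 bears one hydrogen and a formal negative charge, and O3-C1 rises to a double bond, with a formal positive charge on O3.

B3LYP-D3(BJ)/def2-SVP for energies, geometries and harmonic frequencies alike, an ideal gas at 298.15 K and 1 atm; in this class one molecule passes through the saddle point, and barriers count from the minimum at the reactant end of the path. To the electronic barrier are added the changes in zero-point energy and thermal enthalpy and the entropy term, which is minus the temperature times the change in entropy. In electronic energy the barrier is 90.7 kcal/mol, in free energy 85.9 kcal/mol: this step's correction comes to -4.8 kcal/mol. By itself the entropy term is -0.3 kcal/mol: on one molecule's way to the saddle point, translation and nearly all rotation stay as they were. 199 steps of the class are counted: their median correction is -4.2 kcal/mol, and four of five run from -6.1 kcal/mol to -3.2 kcal/mol; this step's correction lies inside that range. With 4.2 kcal/mol taken off, the electronic barrier met the barrier in free energy within 1.9 kcal/mol in at least four of five counted steps; the same serves for a further step of the class. Applied here the rule yields 86.5 kcal/mol, the calculation 85.9 kcal/mol; that leaves 0.6 kcal/mol, which is inside the margin.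

How often such an estimate holds was counted on some computed cases of the class; for further cases it may hold less often.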